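`c1cc([C:10]([CH:6]=[C:8]=[O:2])=[O:4])co1.C1C[C:9](=[O:5])C1`

Start with the groups at the reacting atoms: a furan ring stands on the carbonyl carbon C10, the carbon C6 with its one hydrogen lies between C10 and the ketene carbon C8, and the carbonyl carbon C9 belongs to a four-membered ring, flanked by two methylene groups. Here is the step as drawn: `c1cc([C:10]([CH:6]=[C:8]=[O:2])=[O:4])co1.C1C[C:9](=[O:5])C1>>c1cc([C:10]2=[CH:6][C:8](=[O:2])[O:5][C:9]3(CCC3)[O:4]2)co1`. The step drawn here, read from left to right, is a [4+2] cycloaddition of an alpha-oxoketene with a carbonyl compound to a 1,3-dioxin-4-one. What do you have on the left? One molecule is the alpha-oxoketene, an open chain running O4, C10, C6, C8, O2, with a carbonyl group at one end and a ketene group at the other. The other is cyclobutanone, whose carbonyl oxygen is O5. And on the right? You have a single molecule, built on a new six-membered ring of C10, C6, C8, O5, C9 and O4. Two of its ring members are oxygens from different carbonyl groups, and O2 stands outside the ring as the carbonyl oxygen on C8. C9 is now a spiro centre, shared by the new ring and the four-membered ring, and it carries both O4 and O5. Which bonds are new? O4-C9 forms, and C8-O5 forms. Which are gone? Look for a pair of atoms that parts and you find none in the drawing. Instead, bonds change their drawn order: C9-O5 drops to a single bond, O4-C10 drops to a single bond, C6-C8 drops to a single bond, and C10-C6 rises to a double bond.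

One set of geometries, optimised at B3LYP-D3(BJ)/def2-SVP, serves both levels; a reaction energy is the difference between the separate, relaxed molecules of the two sides; all energies are electronic energies in the gas phase. The reaction energy of this step is -31.2 kcal/mol at B3LYP-D3(BJ)/def2-SVP, -23.5 kcal/mol at B3LYP-D3(BJ)/def2-TZVP: a shift of +7.7 kcal/mol. For this class (473 counted steps), the shift has a median of +7.6 kcal/mol, eight of ten from +6.4 kcal/mol to +9.2 kcal/mol; this step, one of those counted, lies inside that span. As to a further step of the class, the estimate of the reaction energy at B3LYP-D3(BJ)/def2-TZVP is the value at B3LYP-D3(BJ)/def2-SVP plus 7.6 kcal/mol; the margin is 1.6 kcal/mol, as far as that span reaches from the median; the margin is on the shift between the two levels alone, not on how accurate either level is. For this step the rule yields -31.2 kcal/mol plus 7.6 kcal/mol, that is -23.6 kcal/mol; the value computed at B3LYP-D3(BJ)/def2-TZVP is -23.5 kcal/mol; 0.1 kcal/mol apart, inside the margin. This step's reaction energy is better taken from ωB97M-V/def2-TZVP, which on the same geometries gives -29.6 kcal/mol.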